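All four paths start from the same two molecules: the chlorinated five-membered ring `Cl[C:5]1=[CH:7]C[CH:3]=[CH:1]1` and the thione `CC[C:9](C)=[S:2]`. The ring is a diene whose two ends are C3 and C7, with C1 and C5 as its inner carbons and the chlorine on C5; a methylene carbon links the two ends. The second molecule brings its carbon-sulfur double bond, C9-S2, with a methyl and an ethyl group on C9. Each path is a cycloaddition in which the two ends of the diene bond to C9 and S2, and the reacting atoms form a ring of six atoms at the transition state. C9-S2 drops to a single bond, C1-C5 rises to a double bond, C3-C1 drops to a single bond, and C5-C7 drops to a single bond.

The paths part over which diene end takes which atom of the second molecule. On the exo sulfur near inner substituent path, `Cl[C:5]1=[CH:7]C[CH:3]=[CH:1]1.CC[C:9](C)=[S:2]>>CC[C@@:9]1(C)[C@H:3]2C[C@H:7]([C:5](Cl)=[CH:1]2)[S:2]1`, C3-C9 and C7-S2 form, and sulfur ends up on the diene end next to the chlorine-bearing carbon. The endo sulfur near inner substituent path makes these same two bonds and leads to `CC[C@]1(C)S[C@H]2C[C@@H]1C=C2Cl`. On the exo sulfur opposite inner substituent path, `Cl[C:5]1=[CH:7]C[CH:3]=[CH:1]1.CC[C:9](C)=[S:2]>>CC[C@:9]1(C)[C@@H:7]2C[C@@H:3]([CH:1]=[C:5]2Cl)[S:2]1`, C7-C9 and C3-S2 form, placing sulfur on the other diene end. The endo sulfur opposite inner substituent path makes these two bonds as well and leads to `CC[C@@]1(C)S[C@H]2C=C(Cl)[C@@H]1C2`. Within each pair the drawn bonds are alike, and the two paths go by the names endo and exo, with the ethyl group as the reference.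

Three questions stand open. How far have the two new bonds come at each transition state? How high is each barrier? Do the choice of diene end and the endo or exo name separate the barriers?

To follow the new bonds, note that bond orders are Wiberg bond orders in the IAO basis, at B3LYP-D3(BJ)/def2-SVP. The calculation locates C3-C9 at 2.26 Å and C7-S2 at 2.51 Å at the transition state of the exo sulfur near inner substituent path. Here C3-C9 has covered 37% of the way to its product bond order, and C7-S2 has covered 35% of the way to its product bond order. Next comes C7-C9 at 2.24 Å and C3-S2 at 2.56 Å at the transition state of the exo sulfur opposite inner substituent path. At this point C7-C9 has covered 39% of the way to its product bond order, and C3-S2 has covered 33% of the way to its product bond order. Its counterpart in the pair has C7-C9 at 2.24 Å and C3-S2 at 2.56 Å at the transition state of the endo sulfur opposite inner substituent path. Again C7-C9 has covered 39% of the way to its product bond order, and C3-S2 has covered 33% of the way to its product bond order. The structure that remains has C3-C9 at 2.26 Å and C7-S2 at 2.51 Å at the transition state of the endo sulfur near inner substituent path. Here C3-C9 has covered 37% of the way to its product bond order, and C7-S2 has covered 35% of the way to its product bond order.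

How high do these saddle points lie? Energies are given in electronic energy at ωB97M-V/def2-TZVP//B3LYP-D3(BJ)/def2-SVP in the gas phase and a barrier is counted from the separated molecules, unless something else is named. In the calculation, in rising order of the barrier in electronic energy above the separated molecules at ωB97M-V/def2-TZVP//B3LYP-D3(BJ)/def2-SVP in the gas phase: the endo sulfur opposite inner substituent path, 9.1 kcal/mol, and the exo sulfur opposite inner substituent path, 9.2 kcal/mol, and the endo sulfur near inner substituent path, 10.0 kcal/mol, and the exo sulfur near inner substituent path, 10.1 kcal/mol, about the same. For the two paths that put sulfur on C3, the barrier in electronic energy above the separated molecules at ωB97M-V/def2-TZVP//B3LYP-D3(BJ)/def2-SVP in the gas phase of the endo sulfur opposite inner substituent path and that of the exo sulfur opposite inner substituent path lie 0.1 kcal/mol apart, which counts as about the same. The endo sulfur opposite inner substituent path and the exo sulfur opposite inner substituent path lie too close to name a winner. Across the fork, the barrier in electronic energy above the separated molecules at ωB97M-V/def2-TZVP//B3LYP-D3(BJ)/def2-SVP in the gas phase of the endo sulfur opposite inner substituent path and that of the endo sulfur near inner substituent path lie 0.9 kcal/mol apart, which counts as about the same. The four barriers span a range of 1.0 kcal/mol between the lowest and the highest value of the barrier in electronic energy above the separated molecules at ωB97M-V/def2-TZVP//B3LYP-D3(BJ)/def2-SVP in the gas phase in the series.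

Where do the transition states stand on their paths? The transition state is early in all four paths. And the two paths with C7-S2 as a new bond? At the transition state of the exo sulfur near inner substituent path, C3-C9 and C7-S2 are about equally far along, and C3-C9 and C7-S2 are about equally far along at the transition state of the endo sulfur near inner substituent path.

Beyond the saddle points lie the four bicyclic products. For these, in rising order of the reaction energy in electronic energy between the separate, relaxed molecules of the two sides at ωB97M-V/def2-TZVP//B3LYP-D3(BJ)/def2-SVP in the gas phase: the endo sulfur opposite inner substituent path, -29.1 kcal/mol, and the exo sulfur opposite inner substituent path, -29.1 kcal/mol, and the endo sulfur near inner substituent path, -29.0 kcal/mol, and the exo sulfur near inner substituent path, -28.8 kcal/mol, about the same.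

One further set of barriers remains. This set has a 4.3 kcal/mol barrier in electronic energy above the separated molecules at B3LYP-D3(BJ)/def2-SVP in the gas phase on the exo sulfur near inner substituent path and a 2.8 kcal/mol barrier in electronic energy above the separated molecules at B3LYP-D3(BJ)/def2-SVP in the gas phase on the exo sulfur opposite inner substituent path. Beside these stand a 2.7 kcal/mol barrier in electronic energy above the separated molecules at B3LYP-D3(BJ)/def2-SVP in the gas phase on the endo sulfur opposite inner substituent path and a 4.3 kcal/mol barrier in electronic energy above the separated molecules at B3LYP-D3(BJ)/def2-SVP in the gas phase on the endo sulfur near inner substituent path.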